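Before any energy, what do the structures themselves show? `c1ccc([C:6]#[N+:3][S-:9])cc1.C/[CH:2]=[CH:7]/c1ccoc1>>C[C@@H:2]1[S:9][N:3]=[C:6](c2ccccc2)[C@H:7]1c1ccoc1` In the left-hand molecule, C6 carries a phenyl ring and is triply bonded to N3, which bears the formal positive charge, while the terminal S9 bears the formal negative charge. In the alkene, C2 carries a methyl group and C7 carries a furan ring, attached through one of its ring carbons. The step drawn here, read from left to right, is a 1,3-dipolar cycloaddition of a nitrile sulfide to an alkene. Two bonds form, C6-C7 and S9-C2, and a five-membered ring closes through S9, N3, C6, C7 and C2. C7-C2 drops to a single bond. On the right, N3 stands doubly bonded to C6.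

What has to be known before anyone quotes a barrier for this step? At the very least, the level behind it. The saddle point and the minima on both sides were optimised at B3LYP-D3(BJ)/def2-SVP, and every other level here is a single point on those geometries. How high is the barrier, then, and what does each level make of it? Unless something else is named, an energy here is an electronic energy at B3LYP-D3(BJ)/def2-SVP in the gas phase and a barrier is counted from the separated molecules. The step has a 5.0 kcal/mol barrier in electronic energy above the separated molecules at B3LYP-D3(BJ)/def2-SVP in the gas phase.

Exchange the functional, keep the basis set, and the same saddle point stands at a 4.0 kcal/mol barrier in electronic energy above the separated molecules at PBE0-D3(BJ)/def2-SVP//B3LYP-D3(BJ)/def2-SVP in the gas phase. Another functional on that basis set gives the step an 8.2 kcal/mol barrier in electronic energy above the separated molecules at ωB97X-D/def2-SVP//B3LYP-D3(BJ)/def2-SVP in the gas phase. What happens when one functional is taken with two basis sets? With the first, the calculation yields a 9.3 kcal/mol barrier in electronic energy above the separated molecules at M06-2X/6-31G(d)//B3LYP-D3(BJ)/def2-SVP in the gas phase. With the second, the step shows an 11.2 kcal/mol barrier in electronic energy above the separated molecules at M06-2X/def2-TZVP//B3LYP-D3(BJ)/def2-SVP in the gas phase. One level remains, and it brings an 8.4 kcal/mol barrier in electronic energy above the separated molecules at ωB97M-V/def2-TZVP//B3LYP-D3(BJ)/def2-SVP in the gas phase.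

What of the product side, where the same doubt applies? The step comes with a reaction energy that comes to -41.0 kcal/mol in electronic energy between the separate, relaxed molecules of the two sides at B3LYP-D3(BJ)/def2-SVP in the gas phase. Next stand a reaction energy that comes to -50.1 kcal/mol in electronic energy between the separate, relaxed molecules of the two sides at PBE0-D3(BJ)/def2-SVP//B3LYP-D3(BJ)/def2-SVP in the gas phase and a reaction energy that comes to -48.7 kcal/mol in electronic energy between the separate, relaxed molecules of the two sides at ωB97X-D/def2-SVP//B3LYP-D3(BJ)/def2-SVP in the gas phase. Then come a reaction energy that comes to -46.2 kcal/mol in electronic energy between the separate, relaxed molecules of the two sides at M06-2X/6-31G(d)//B3LYP-D3(BJ)/def2-SVP in the gas phase and a reaction energy that comes to -42.6 kcal/mol in electronic energy between the separate, relaxed molecules of the two sides at M06-2X/def2-TZVP//B3LYP-D3(BJ)/def2-SVP in the gas phase. The remaining level gives a reaction energy that comes to -49.8 kcal/mol in electronic energy between the separate, relaxed molecules of the two sides at ωB97M-V/def2-TZVP//B3LYP-D3(BJ)/def2-SVP in the gas phase.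

How large is each difference in the barrier, measured from the level of the geometry? Take the exchange of functional on the unchanged basis set to begin with: from B3LYP-D3(BJ)/def2-SVP to PBE0-D3(BJ)/def2-SVP//B3LYP-D3(BJ)/def2-SVP the barrier, counted from the separated molecules, moves by 1.0 kcal/mol: the two values count as about the same; both barriers are in electronic energy in the gas phase. For the second such pair, from B3LYP-D3(BJ)/def2-SVP to ωB97X-D/def2-SVP//B3LYP-D3(BJ)/def2-SVP the barrier, counted from the separated molecules, rises by 3.2 kcal/mol; both barriers are in electronic energy in the gas phase. With the first of the two basis sets, from B3LYP-D3(BJ)/def2-SVP to M06-2X/6-31G(d)//B3LYP-D3(BJ)/def2-SVP the barrier, counted from the separated molecules, rises by 4.3 kcal/mol; both barriers are in electronic energy in the gas phase. With the second, from B3LYP-D3(BJ)/def2-SVP to M06-2X/def2-TZVP//B3LYP-D3(BJ)/def2-SVP the barrier, counted from the separated molecules, rises by 6.2 kcal/mol; both barriers are in electronic energy in the gas phase. That leaves one level: from B3LYP-D3(BJ)/def2-SVP to ωB97M-V/def2-TZVP//B3LYP-D3(BJ)/def2-SVP the barrier, counted from the separated molecules, rises by 3.4 kcal/mol; both barriers are in electronic energy in the gas phase.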